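What can be trusted before any calculation? Only the drawing. In `C[C:2]1=[CH:6]C[CH:8]=[CH:5]1` and `COC(=O)[C:2]1=[CH:6]C[CH:8]=[CH:5]1` a five-membered ring carries the varied group on C2: a methyl group in the one member, a methoxycarbonyl group in the other. The partner in both is acetaldehyde, `C[CH:4]=[O:7]`. Two bonds form, C8-C4 and C6-O7. C5-C2 rises to a double bond, while C2-C6, C8-C5 and C4-O7 each drops to a single bond. The group therefore stands on an atom that gains no new partner, directly beside C6, the atom that takes up the oxygen. C8 lies further off, joined to C2 through C5. In both members the reacting atoms form a ring of six atoms at the transition state, exo in each.

What might a change on C2 do, then? The forecaster reasoned that the aldehyde's reactivity would depend on how readily the ring could donate electrons. It reasoned that positive character would develop in the ring at the transition state. A methyl group on C2 should push density in and should stabilize that character. A methoxycarbonyl group should pull density out and should destabilize it. The forecaster concluded that the methyl member would have the lower barrier, and it guessed at the size of the gap.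

What follows is electronic energy at ωB97M-V/def2-TZVP on geometries from B3LYP-D3(BJ)/def2-SVP in the gas phase wherever nothing else is named, with each barrier counted from the separated molecules. The blind forecast that the methyl member would have the lower barrier does not hold: the barrier in electronic energy above the separated molecules at ωB97M-V/def2-TZVP//B3LYP-D3(BJ)/def2-SVP in the gas phase for the methyl member, 23.1 kcal/mol, is higher than that for the methoxycarbonyl member, 21.9 kcal/mol. As for the size of the separation, the blind forecast of 2.0 kcal/mol for the gap by which the methyl member would lie below the other, both barriers taken in electronic energy above the separated molecules at ωB97M-V/def2-TZVP//B3LYP-D3(BJ)/def2-SVP in the gas phase, came out 3.2 kcal/mol too large. Going from the methyl member to the methoxycarbonyl member, the barrier in electronic energy above the separated molecules at ωB97M-V/def2-TZVP//B3LYP-D3(BJ)/def2-SVP in the gas phase of the methoxycarbonyl member lies 1.2 kcal/mol below that of the methyl member.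

What, then, has to be checked at each transition state? Bond orders are Wiberg bond orders in the IAO basis, at B3LYP-D3(BJ)/def2-SVP. The group stands beside C6, and the bond to ask about next is C6-O7. The share of its change in bond order that C6-O7 has made at the transition state of the methyl member, 36%, is smaller than that at the transition state of the methoxycarbonyl member, 42%. What of the other forming bond, C8-C4, and of the mean over both forming bonds? The two members are about the same in the mean share of their change in bond order that the two forming bonds have made and the share of its change in bond order that C8-C4 has made, all at the transition state. How evenly do the two forming bonds change? The synchronicity at the transition state of the methyl member, 0.81, is smaller than that at the transition state of the methoxycarbonyl member, 0.91. Where on the path does each saddle point sit? The transition state is central in both members. And where does the step end? The reaction energy in electronic energy between the separate, relaxed molecules of the two sides at ωB97M-V/def2-TZVP//B3LYP-D3(BJ)/def2-SVP in the gas phase for the methyl member, -11.5 kcal/mol, and that for the methoxycarbonyl member, -11.2 kcal/mol, are about the same. One doubt remains, about the method: how high are the two barriers at the level used for the geometries? The barrier in electronic energy above the separated molecules at B3LYP-D3(BJ)/def2-SVP in the gas phase for the methyl member, 19.3 kcal/mol, and that for the methoxycarbonyl member, 18.5 kcal/mol, are about the same.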